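The diene `[CH2:3]=[CH:4][CH:8]=[CH2:5]` carries only hydrogen on its four carbons, with methylene ends at C3 and C5. In `[CH2:7]=[CH:2]C(=O)OC` the methyl ester group sits on C2, and C7 is a bare methylene end. The product `COC(=O)[C@H:2]1[CH2:5][CH:8]=[CH:4][CH2:3][CH2:7]1` is a six-membered carbocycle with the ester on C2. To reach it, C3-C7 forms and C5-C2 forms. C4-C8 rises to a double bond. C3-C4 drops to a single bond, C8-C5 drops to a single bond, and C7-C2 drops to a single bond. At the transition state the reacting atoms form a ring of six, in the exo shape with the ester carbonyl group s-cis to the reacting C7-C2 double bond.

The forecaster reasoned that the ester, conjugated with the double bond of its partner, should ease the reaction relative to an unsubstituted alkene. It reasoned that the exo, s-cis arrangement would cost only a small amount extra. The reaction energy was expected to follow from the trade of two pi bonds for two sigma bonds, and the forecaster thought that this would release a great deal of energy.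

A convention comes before any value: energies are given in electronic energy at ωB97M-V/def2-TZVP//B3LYP-D3(BJ)/def2-SVP in the gas phase, unless something else is named, and a barrier is counted from the separated molecules. For this saddle point the calculation finds a barrier in electronic energy above the separated molecules at ωB97M-V/def2-TZVP//B3LYP-D3(BJ)/def2-SVP in the gas phase that comes to 17.3 kcal/mol. On the height of the climb, the blind forecast of 18.5 kcal/mol for the barrier in electronic energy above the separated molecules at ωB97M-V/def2-TZVP//B3LYP-D3(BJ)/def2-SVP in the gas phase lies 1.2 kcal/mol over the calculated value and counts as a hit. The product side lies at a reaction energy of -46.6 kcal/mol in electronic energy between the separate, relaxed molecules of the two sides at ωB97M-V/def2-TZVP//B3LYP-D3(BJ)/def2-SVP in the gas phase. The blind forecast of -42.0 kcal/mol for the reaction energy in electronic energy between the separate, relaxed molecules of the two sides at ωB97M-V/def2-TZVP//B3LYP-D3(BJ)/def2-SVP in the gas phase lies 4.6 kcal/mol over the calculated value.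

The same saddle point can be quoted in other kinds of energy. With vibrations at their ground level included, the result is a barrier in electronic energy with zero-point energy above the separated molecules at ωB97M-V/def2-TZVP//B3LYP-D3(BJ)/def2-SVP in the gas phase that comes to 19.5 kcal/mol. The enthalpy of activation is the difference in heat content between the transition state and the chosen starting point, thermal energy included. Here it appears as a barrier in enthalpy above the separated molecules at ωB97M-V/def2-TZVP//B3LYP-D3(BJ)/def2-SVP in the gas phase that comes to 18.5 kcal/mol. The next kind is the free energy, with a barrier in free energy (harmonic, 1 atm) above the separated molecules at ωB97M-V/def2-TZVP//B3LYP-D3(BJ)/def2-SVP in the gas phase that comes to 31.9 kcal/mol. Treating the low modes after Grimme leads to a barrier in free energy (low modes after Grimme, 1 atm) above the separated molecules at ωB97M-V/def2-TZVP//B3LYP-D3(BJ)/def2-SVP in the gas phase that comes to 32.4 kcal/mol. A change of standard state with harmonic modes yields a barrier in free energy (harmonic, 1 M) above the separated molecules at ωB97M-V/def2-TZVP//B3LYP-D3(BJ)/def2-SVP in the gas phase that comes to 30.0 kcal/mol.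

What remains to choose is the starting point of the count. Counting from the complex of the two partners, one obtains a barrier in electronic energy above the complex of the two partners at ωB97M-V/def2-TZVP//B3LYP-D3(BJ)/def2-SVP in the gas phase that comes to 18.7 kcal/mol. In free energy the same zero goes with a barrier in free energy (harmonic, 1 M) above the complex of the two partners at ωB97M-V/def2-TZVP//B3LYP-D3(BJ)/def2-SVP in the gas phase that comes to 22.8 kcal/mol.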